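`C=C[N:4]=[N+:7]=[N-:8].C1CC[C:9](=[CH2:3])C1>>C=C[N:4]1[N:7]=[N:8][CH2:3][C:9]12CCCC2`

`C[N:4]=[N+:7]=[N-:8].C1CC[C:9](=[CH2:3])C1>>C[N:4]1[N:7]=[N:8][CH2:3][C:9]12CCCC2`

Each of the two reactions drawn here, read from left to right, is a 1,3-dipolar cycloaddition of an azide to an alkene.

One change separates the two drawings: the group on N4 of the azide. The vinyl member has a vinyl group there, two carbons joined by a double bond and attached to N4 through one of them, which makes its azide vinyl azide. The methyl member has a methyl group there, which makes its azide methyl azide. N4 gains a bond in the reaction, so the changed group stands directly on a reacting atom. The rest of the azide is drawn alike in both: a chain of N4, N7 and N8, with a formal positive charge on N7 and a formal negative charge on N8. The partner is methylenecyclopentane in both members, a carbon ring of five atoms in which ring atom C9 carries a double bond to the methylene carbon C3. Two bonds form, N4-C9 and N8-C3. No bond breaks outright as drawn; N4-N7 drops to a single bond, and C9-C3 drops to a single bond. Each product has a new five-membered ring of N4, N7, N8, C3 and C9, with a double bond between N7 and N8. C9 is a spiro centre shared with the carbon ring. The vinyl or methyl group stays on N4, and the vinyl group keeps its double bond.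

Which barrier is the lower is said only for gaps over 1.0 kcal/mol; every barrier below is an electronic energy in the gas phase; the geometries come from B3LYP-D3(BJ)/def2-SVP for both levels; the zero of both barriers is the separated molecules.

At B3LYP-D3(BJ)/def2-SVP the calculation gives 13.6 kcal/mol for the vinyl member and 15.0 kcal/mol for the methyl member; the vinyl member's is the lower by 1.4 kcal/mol.

The vinyl member comes to a barrier of 20.4 kcal/mol at ωB97M-V/def2-TZVP, the methyl member to one of 21.5 kcal/mol; the gap is 1.1 kcal/mol, and the lower barrier is the vinyl member's.

Set against B3LYP-D3(BJ)/def2-SVP, ωB97M-V/def2-TZVP moves the vinyl member's barrier by +6.8 kcal/mol and the methyl member's by +6.5 kcal/mol; with its sign, as the methyl member's barrier less the vinyl member's, the gap reads +1.4 kcal/mol and then +1.1 kcal/mol: a move of 0.3 kcal/mol.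

Taking the counted pairs of the class together, 648 pairs of 640 reactions, the same change of level moves a barrier by 6.3 kcal/mol in the median and a pair's gap by 0.4 kcal/mol, sizes without sign; eight of ten gaps move by 0.8 kcal/mol or less; among the 382 pairs with a called gap at B3LYP-D3(BJ)/def2-SVP the order is the same at ωB97M-V/def2-TZVP for 328, the other way round for none and too close to call for 54; this pair is one of those counted.

Where a further pair of the class comes in, the gap at ωB97M-V/def2-TZVP is usually found within 0.8 kcal/mol of the gap at B3LYP-D3(BJ)/def2-SVP; a barrier by itself moves by 6.3 kcal/mol in the median, at least twice as far as a gap (0.4 kcal/mol); what is counted is what the change of level does to a pair's gap, not the error of either level.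

For this pair the gap's move is 0.3 kcal/mol: within the 0.8 kcal/mol that covers eight cases of ten; the vinyl member has the lower barrier at B3LYP-D3(BJ)/def2-SVP and at ωB97M-V/def2-TZVP alike: the order holds.

How often such an estimate holds was counted on some computed cases of the class; for further cases it may hold less often.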